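`C/[C:2](C1OCCO1)=[S+:7]\[O-:1].FC(F)(F)[C:4]#[CH:3]>>C[C@@:2]1(C2OCCO2)[S:7][O:1][C:4](C(F)(F)F)=[CH:3]1`

`C/[C:2](c1cccc(F)c1)=[S+:7]\[O-:1].FC(F)(F)[C:4]#[CH:3]>>C[C@:2]1(c2cccc(F)c2)[S:7][O:1][C:4](C(F)(F)F)=[CH:3]1`

One class holds both reactions shown: taken from left to right as drawn, either one is a 1,3-dipolar cycloaddition of a sulfine (a thiocarbonyl oxide) to an alkyne.

The single change between the two structures is the group on C2: a 1,3-dioxolan-2-yl ring in the 1,3-dioxolan-2-yl member, a 3-fluorophenyl ring in the 3-fluorophenyl member. The left-hand side of each reaction holds two molecules. One is the sulfine, in which C2 carries a methyl group and the varied group and is double-bonded to S7; S7 has a positive formal charge and bears O1, which has a negative formal charge. The other is a terminal alkyne, with hydrogen on C3 and a trifluoromethyl group on C4. The right-hand side holds one molecule, an uncharged five-membered ring of C2, C3, C4, O1 and S7. The drawn changes are the same for both members. C2-C3 forms and O1-C4 forms. C2-S7 drops to a single bond, and C3-C4, drawn triple on the left-hand side, is drawn double on the right-hand side. No bond is lost outright. The formal charges on S7 and O1 are gone. On both sides the varied group sits directly on C2, an atom whose bonds change. In the 1,3-dioxolan-2-yl member its point of attachment is the ring carbon between the two ring oxygens. In the 3-fluorophenyl member it is an aromatic ring carbon, and the fluorine stands further off, at the position meta to C2.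

Neither the kind of energy nor the level changes: each number is an electronic reaction energy at B3LYP-D3(BJ)/def2-SVP; structures are not part of the comparison: reactants and products are the gas-phase ones in both media; a reaction energy is, for both members, the difference between the separate, relaxed molecules of the two sides, left-hand side subtracted from right-hand side; a difference of 1.0 kcal/mol or less is too close to call; above that, the lower reaction energy is the more negative or less positive one.

The reaction energies in the gas phase are -68.2 kcal/mol (the 1,3-dioxolan-2-yl member) and -60.8 kcal/mol (the 3-fluorophenyl member); the difference comes to 7.4 kcal/mol, and the lower value belongs to the 1,3-dioxolan-2-yl member.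

The 1,3-dioxolan-2-yl member has a reaction energy of -63.8 kcal/mol in a conductor-like polarizable continuum model of acetonitrile, the 3-fluorophenyl member one of -56.8 kcal/mol, so that the 1,3-dioxolan-2-yl member lies 7.0 kcal/mol lower.

The difference, the 3-fluorophenyl member's reaction energy less the 1,3-dioxolan-2-yl member's, is what a formal exchange would cost or give: the 3-fluorophenyl member's reaction forwards together with the 1,3-dioxolan-2-yl member's backwards.

From the gas phase to the conductor-like model of acetonitrile, +4.4 kcal/mol is the shift of the 1,3-dioxolan-2-yl member's reaction energy and +4.0 kcal/mol that of the 3-fluorophenyl member's; the difference was +7.4 kcal/mol and becomes +7.0 kcal/mol: a change of 0.4 kcal/mol.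

Within the class (566 counted pairs from 461 reactions), a pair's difference changes by a median of 0.5 kcal/mol, against 4.7 kcal/mol for a reaction energy alone, both as sizes; in eight pairs out of ten the change is 1.0 kcal/mol or less; 435 pairs can be ranked in the gas phase, and in the conductor-like model of acetonitrile the ranking is unchanged in 411, reversed in 1 and lost, as too close, in 23; this pair was itself counted.

In the case of one more pair from this class, the difference in the gas phase serves as the estimate in the conductor-like model of acetonitrile, to within 1.0 kcal/mol eight times out of ten; of the 435 ranked pairs the ranking survives in 411; single reaction energies are shifted at least twice as much, 4.7 kcal/mol against 0.5 kcal/mol in the median; the 1.0 kcal/mol reflects how the differences scatter, not how accurate the continuum model is.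

For this pair the rule is off by 0.4 kcal/mol, a miss within the 1.0 kcal/mol that covers eight pairs in ten; the ranking is the same both times: the 1,3-dioxolan-2-yl member lies lower in the gas phase and in the conductor-like model of acetonitrile.

How often such an estimate holds was counted on some computed cases of the class; for further cases it may hold less often.

Oxidised sulfur needs a larger basis than def2-SVP. On the same geometries the more reliable ωB97M-V/def2-TZVP gives gas-phase reaction energies of -56.9 kcal/mol for the 1,3-dioxolan-2-yl member and -51.8 kcal/mol for the 3-fluorophenyl member.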